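`C[C:3](C#N)=[CH2:10].FC(F)(F)[C:2](=[O:6])[O:5][OH:9]`

Start with what you can see in the drawing. C3 carries a methyl group and a cyano group, and C10 is a methylene end. In the other molecule, O9 carries H9 and is bonded to O5, while O5 sits on C2, which also bears O6 and a trifluoromethyl group.

Here is the reaction as drawn: `C[C:3](C#N)=[CH2:10].FC(F)(F)[C:2](=[O:6])[O:5][OH:9]>>C[C@@:3]1(C#N)[CH2:10][O:9]1.FC(F)(F)[C:2]([OH:6])=[O:5]`. What must change? C10-O9 and C3-O9 form, H9-O6 forms, and O9-H9 and O9-O5 break.

As drawn, from left to right, this step is an epoxidation of an alkene by a peracid (the Prilezhaev reaction).

What would you forecast from the structures alone? The forecaster reasoned that the cyano group on C3 would slow the attack of the electrophilic peracid oxygen. It reasoned that the methyl group on C3 would partly compensate by donating density. The forecaster argued that the trifluoromethyl group should make the peracid strongly electrophilic and the departing acid an excellent leaving group. The forecaster judged that the barrier would stand somewhat above that of a plain alkene with this peracid. The forecaster reasoned that the reaction energy would rest on trading the weak O9-O5 bond for two strong carbon-oxygen bonds. It expected the formation of a stable carboxylic acid to help as well.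

So how high is the barrier? The level is ωB97M-V/def2-TZVP//B3LYP-D3(BJ)/def2-SVP in the gas phase and the energies are given in electronic energy, unless something else is named; a barrier is counted from the separated molecules. The calculation finds a barrier of 23.7 kcal/mol in electronic energy above the separated molecules at ωB97M-V/def2-TZVP//B3LYP-D3(BJ)/def2-SVP in the gas phase. The blind forecast of 15.0 kcal/mol for the barrier in electronic energy above the separated molecules at ωB97M-V/def2-TZVP//B3LYP-D3(BJ)/def2-SVP in the gas phase came out 8.7 kcal/mol too low.

Now climb the ladder of energy kinds. The first rung is a barrier of 23.5 kcal/mol in electronic energy with zero-point energy above the separated molecules at ωB97M-V/def2-TZVP//B3LYP-D3(BJ)/def2-SVP in the gas phase. Enthalpy comes next, with a barrier of 23.6 kcal/mol in enthalpy above the separated molecules at ωB97M-V/def2-TZVP//B3LYP-D3(BJ)/def2-SVP in the gas phase.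

What is the free energy of activation? It is the gap between the saddle point and the starting state, the quantity that governs the rate constant.

Here you meet a barrier of 34.2 kcal/mol in free energy (harmonic, 1 atm) above the separated molecules at ωB97M-V/def2-TZVP//B3LYP-D3(BJ)/def2-SVP in the gas phase. A different treatment of the low modes gives a barrier of 35.9 kcal/mol in free energy (low modes after Grimme, 1 atm) above the separated molecules at ωB97M-V/def2-TZVP//B3LYP-D3(BJ)/def2-SVP in the gas phase. Change the standard state and the harmonic treatment shows a barrier of 32.4 kcal/mol in free energy (harmonic, 1 M) above the separated molecules at ωB97M-V/def2-TZVP//B3LYP-D3(BJ)/def2-SVP in the gas phase. The same change with the low modes treated after Grimme shows a barrier of 34.0 kcal/mol in free energy (low modes after Grimme, 1 M) above the separated molecules at ωB97M-V/def2-TZVP//B3LYP-D3(BJ)/def2-SVP in the gas phase.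

Where do you count from? Everything so far starts from the separated molecules, so now move the zero. The complex gives a barrier of 29.4 kcal/mol in electronic energy above the complex of the two partners at ωB97M-V/def2-TZVP//B3LYP-D3(BJ)/def2-SVP in the gas phase. In free energy, the same zero gives a barrier of 28.4 kcal/mol in free energy (low modes after Grimme, 1 M) above the complex of the two partners at ωB97M-V/def2-TZVP//B3LYP-D3(BJ)/def2-SVP in the gas phase.

How far apart do the two zeros lie at the level of the geometries? Counted from the complex of the two partners the barrier in electronic energy at B3LYP-D3(BJ)/def2-SVP in the gas phase is 7.9 kcal/mol higher than counted from the separated molecules. One caution: in a basis of this size each partner borrows the other's basis functions once the two are close, which lowers the complex and the transition state by a few kcal/mol against the separated molecules (basis-set superposition).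

Where does the step lead? The two sides give a reaction energy in electronic energy between the separate, relaxed molecules of the two sides at ωB97M-V/def2-TZVP//B3LYP-D3(BJ)/def2-SVP in the gas phase that comes to -49.6 kcal/mol. The blind forecast of -52.0 kcal/mol for the reaction energy in electronic energy between the separate, relaxed molecules of the two sides at ωB97M-V/def2-TZVP//B3LYP-D3(BJ)/def2-SVP in the gas phase came out 2.4 kcal/mol too low. The path ends on a reaction energy in electronic energy between the minima at the two ends of the path at ωB97M-V/def2-TZVP//B3LYP-D3(BJ)/def2-SVP in the gas phase that comes to -54.0 kcal/mol. Beside it stands a reaction energy in electronic energy between the minima at the two ends of the path at B3LYP-D3(BJ)/def2-SVP in the gas phase that comes to -54.0 kcal/mol.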